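The one bond to be made in `CC(=O)O[C:9](/[CH:3]=[CH:1]\[CH:4]=[CH2:7])=[CH:6]/[CH:2]=[CH2:11]>>CC(=O)O[C:9]1=[CH:3]/[CH:1]=[CH:4]\[CH2:7][CH2:11]/[CH:2]=[CH:6]\1` is C7-C11, between the two methylene ends of the carbon chain, and no bond has to break. The double bonds shift along the chain as well. C7-C4, C1-C3, C9-C6 and C2-C11 each drop to a single bond, while C4-C1, C3-C9 and C6-C2 each rise to a double bond. Read around the product, the atoms C9, C3, C1, C4, C7, C11, C2 and C6 make up an eight-membered carbon ring. The ester group is bonded to C9 in the reactant and in the product. The step drawn here, read from left to right, is an 8 pi electrocyclic ring closure of an octatetraene. The barrier is counted from the lowest conformer of the tetraene; the reactant end of the computed path is a coiled form of the chain that lies above that conformer, so a height counted from that end is smaller and is not the barrier of the reaction.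

The saddle point and the minima on both sides were optimised at B3LYP-D3(BJ)/def2-SVP in the gas phase. Every other level named below is a single point on those geometries. How high is the barrier at the level of the geometries? What height does each single point assign to this saddle point? And how far does each of those values lie from the reference value? For the energies that come next, unless something else is named, barriers are counted from the reactant at its lowest located minimum and given in electronic energy, in the gas phase, at B3LYP-D3(BJ)/def2-SVP. The calculation gives a 12.3 kcal/mol barrier in electronic energy above the reactant at its lowest located minimum at B3LYP-D3(BJ)/def2-SVP in the gas phase. The series of single points opens with a 14.0 kcal/mol barrier in electronic energy above the reactant at its lowest located minimum at B3LYP/6-31G(d)//B3LYP-D3(BJ)/def2-SVP in the gas phase. Beside it stands a 14.9 kcal/mol barrier in electronic energy above the reactant at its lowest located minimum at B3LYP/def2-SVP//B3LYP-D3(BJ)/def2-SVP in the gas phase. The next entry in the series is an 11.7 kcal/mol barrier in electronic energy above the reactant at its lowest located minimum at PBE0-D3(BJ)/def2-TZVP//B3LYP-D3(BJ)/def2-SVP in the gas phase. Then comes a 14.1 kcal/mol barrier in electronic energy above the reactant at its lowest located minimum at ωB97X-D/def2-SVP//B3LYP-D3(BJ)/def2-SVP in the gas phase. The series closes with a 14.4 kcal/mol barrier in electronic energy above the reactant at its lowest located minimum at ωB97X-D/6-311+G(d,p)//B3LYP-D3(BJ)/def2-SVP in the gas phase.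

The other end of the step is the closed eight-membered ring, and the same levels can be asked what energy of reaction belongs to it. For the reference the computed value is a reaction energy of -13.9 kcal/mol in electronic energy between the reactant and the product, each at its lowest located minimum at B3LYP-D3(BJ)/def2-SVP in the gas phase. The single points, taken in the same order, open with a reaction energy of -11.9 kcal/mol in electronic energy between the reactant and the product, each at its lowest located minimum at B3LYP/6-31G(d)//B3LYP-D3(BJ)/def2-SVP in the gas phase. Next stands a reaction energy of -11.6 kcal/mol in electronic energy between the reactant and the product, each at its lowest located minimum at B3LYP/def2-SVP//B3LYP-D3(BJ)/def2-SVP in the gas phase. The series continues with a reaction energy of -17.0 kcal/mol in electronic energy between the reactant and the product, each at its lowest located minimum at PBE0-D3(BJ)/def2-TZVP//B3LYP-D3(BJ)/def2-SVP in the gas phase. After that comes a reaction energy of -20.2 kcal/mol in electronic energy between the reactant and the product, each at its lowest located minimum at ωB97X-D/def2-SVP//B3LYP-D3(BJ)/def2-SVP in the gas phase. The final entry is a reaction energy of -17.6 kcal/mol in electronic energy between the reactant and the product, each at its lowest located minimum at ωB97X-D/6-311+G(d,p)//B3LYP-D3(BJ)/def2-SVP in the gas phase.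

What remains is the distance of each barrier from the reference, again in the order of the series. For the opening single point, from B3LYP-D3(BJ)/def2-SVP to B3LYP/6-31G(d)//B3LYP-D3(BJ)/def2-SVP the barrier, counted from the reactant at its lowest located minimum, rises by 1.7 kcal/mol; both barriers are in electronic energy in the gas phase. For the second, from B3LYP-D3(BJ)/def2-SVP to B3LYP/def2-SVP//B3LYP-D3(BJ)/def2-SVP the barrier, counted from the reactant at its lowest located minimum, rises by 2.6 kcal/mol; both barriers are in electronic energy in the gas phase. For the third, from B3LYP-D3(BJ)/def2-SVP to PBE0-D3(BJ)/def2-TZVP//B3LYP-D3(BJ)/def2-SVP the barrier, counted from the reactant at its lowest located minimum, moves by 0.6 kcal/mol: the two values count as about the same; both barriers are in electronic energy in the gas phase. For the fourth, from B3LYP-D3(BJ)/def2-SVP to ωB97X-D/def2-SVP//B3LYP-D3(BJ)/def2-SVP the barrier, counted from the reactant at its lowest located minimum, rises by 1.8 kcal/mol; both barriers are in electronic energy in the gas phase. For the fifth, from B3LYP-D3(BJ)/def2-SVP to ωB97X-D/6-311+G(d,p)//B3LYP-D3(BJ)/def2-SVP the barrier, counted from the reactant at its lowest located minimum, rises by 2.1 kcal/mol; both barriers are in electronic energy in the gas phase.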